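`Cl[C:3]([O:8][CH2:7][C:6]#[CH:1])=[CH2:9]`

Notes for later, on what "the barrier" means for this step. C3 carries the chlorine and O8, and it has a double bond to the methylene end C9. O8 links C3 to the methylene carbon C7. C7 sits on the alkyne carbon C6, and the alkyne ends in C1, which bears a hydrogen. The reaction as drawn is `Cl[C:3]([O:8][CH2:7][C:6]#[CH:1])=[CH2:9]>>Cl[C:3](=[O:8])[CH2:9][CH:1]=[C:6]=[CH2:7]`. As drawn, from left to right, this step is a propargyl Claisen-type [3,3]-sigmatropic rearrangement to an allene.

Reading the two sides against each other, C9-C1 forms and O8-C7 breaks. C3-O8 rises to a double bond, C7-C6 rises to a double bond, C6-C1 drops from a triple to a double bond, and C9-C3 drops to a single bond. At the transition state the reacting atoms form a ring of six atoms. How high is that saddle point? And how many different numbers can honestly be quoted for it?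

Energies are given in electronic energy at ωB97M-V/def2-TZVP//B3LYP-D3(BJ)/def2-SVP in the gas phase, unless something else is named, and a barrier is counted from the reactant at its lowest located minimum. On that convention, the calculation gives a 24.8 kcal/mol barrier in electronic energy above the reactant at its lowest located minimum at ωB97M-V/def2-TZVP//B3LYP-D3(BJ)/def2-SVP in the gas phase.

Now I go kind by kind, starting from that bare electronic number. Zero-point energy is the vibrational energy that a molecule keeps even in its lowest vibrational state. With this term included, the climb comes out as a 23.3 kcal/mol barrier in electronic energy with zero-point energy above the reactant at its lowest located minimum at ωB97M-V/def2-TZVP//B3LYP-D3(BJ)/def2-SVP in the gas phase. Enthalpy is the next kind, with a 23.0 kcal/mol barrier in enthalpy above the reactant at its lowest located minimum at ωB97M-V/def2-TZVP//B3LYP-D3(BJ)/def2-SVP in the gas phase. Free energy in the harmonic treatment comes to a 24.3 kcal/mol barrier in free energy (harmonic, 1 atm) above the reactant at its lowest located minimum at ωB97M-V/def2-TZVP//B3LYP-D3(BJ)/def2-SVP in the gas phase. Treating the low modes after Grimme, the same saddle point stands at a 23.8 kcal/mol barrier in free energy (low modes after Grimme, 1 atm) above the reactant at its lowest located minimum at ωB97M-V/def2-TZVP//B3LYP-D3(BJ)/def2-SVP in the gas phase. Then the standard state: the harmonic treatment has a 24.3 kcal/mol barrier in free energy (harmonic, 1 M) above the reactant at its lowest located minimum at ωB97M-V/def2-TZVP//B3LYP-D3(BJ)/def2-SVP in the gas phase. The Grimme treatment has a 23.8 kcal/mol barrier in free energy (low modes after Grimme, 1 M) above the reactant at its lowest located minimum at ωB97M-V/def2-TZVP//B3LYP-D3(BJ)/def2-SVP in the gas phase.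

Where does the count start? The minimum at the reactant end of the path is a starting point of its own. Counted from there, the calculation has a 24.8 kcal/mol barrier in electronic energy above the minimum at the reactant end of the path at ωB97M-V/def2-TZVP//B3LYP-D3(BJ)/def2-SVP in the gas phase.

And where does the step lead? The step shows a reaction energy of -33.2 kcal/mol in electronic energy between the minima at the two ends of the path at ωB97M-V/def2-TZVP//B3LYP-D3(BJ)/def2-SVP in the gas phase. It also shows a reaction energy of -35.9 kcal/mol in electronic energy between the minima at the two ends of the path at B3LYP-D3(BJ)/def2-SVP in the gas phase.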